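Start with the drawing: `CC[C:4]([CH:6]=[CH2:2])=[CH2:8].CO/[CH:3]=[CH:9]/C#N>>CC[C:4]1=[CH:6][CH2:2][C@@H:3](OC)[C@H:9](C#N)[CH2:8]1`. Which groups sit at the reacting atoms? An ethyl group stands on C4, and C4 is bonded to both C6 and C8. A methoxy group stands on C3 and a cyano group on C9, and these two carbons are joined by a double bond. C2 and C8 are the two methylene ends of the diene. What has to change? Two bonds form, C2-C3 and C8-C9, so a ring of six atoms closes. C3-C9 drops to a single bond, C2-C6 and C4-C8 each drop to a single bond, and C6-C4 rises to a double bond.

The step drawn here, read from left to right, is a Diels-Alder reaction.

How hard should this be, judging from the structures alone? The forecaster reasoned that the cyano group on C9 would lower the acceptor orbital of the alkene. It reasoned that the methoxy group on C3 would push electron density back and partly cancel that activation. The ethyl group on the diene was thought to help a little. That should leave the alkene a modest partner. And the energy of the whole step? The forecaster reasoned that turning two pi bonds into two sigma bonds should release energy. It thought that the lost conjugation between the methoxy group and the alkene would take some of that back.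

Now you need a convention. Unless something else is named, an energy here is an electronic energy at ωB97M-V/def2-TZVP on geometries from B3LYP-D3(BJ)/def2-SVP in the gas phase and a barrier is counted from the separated molecules. For this step the calculation gives a barrier that comes to 26.3 kcal/mol above the separated molecules, in electronic energy at ωB97M-V/def2-TZVP//B3LYP-D3(BJ)/def2-SVP in the gas phase. The blind forecast of 23.0 kcal/mol for the barrier in electronic energy above the separated molecules at ωB97M-V/def2-TZVP//B3LYP-D3(BJ)/def2-SVP in the gas phase turned out 3.3 kcal/mol too low.

From where do you count? The complex of the two partners is a zero of its own, and from there you find a barrier that comes to 28.9 kcal/mol above the complex of the two partners, in electronic energy at ωB97M-V/def2-TZVP//B3LYP-D3(BJ)/def2-SVP in the gas phase. How far apart do the two zeros lie on the geometry's own level? Counted from the complex of the two partners the barrier in electronic energy at B3LYP-D3(BJ)/def2-SVP in the gas phase is 3.4 kcal/mol higher than counted from the separated molecules. One caution: in a basis of this size each partner borrows the other's basis functions once the two are close, which lowers the complex and the transition state by a few kcal/mol against the separated molecules (basis-set superposition).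

Now hold the geometries fixed and change only the method. The barrier in electronic energy above the separated molecules in the gas phase, always with the saddle point and the minima on both sides as optimised at B3LYP-D3(BJ)/def2-SVP, comes to 20.2 kcal/mol at B3LYP-D3(BJ)/def2-SVP, 23.4 kcal/mol at B3LYP-D3(BJ)/def2-TZVP, 20.5 kcal/mol at PBE0-D3(BJ)/def2-TZVP, 23.9 kcal/mol at ωB97X-D/def2-SVP and 26.3 kcal/mol at ωB97M-V/def2-TZVP. What does each change do? Start with the same functional on the other basis. Set against B3LYP-D3(BJ)/def2-SVP, B3LYP-D3(BJ)/def2-TZVP//B3LYP-D3(BJ)/def2-SVP raises the barrier, counted from the separated molecules, by 3.2 kcal/mol; both barriers are in electronic energy in the gas phase. Next, keep the basis and change the functional. Set against B3LYP-D3(BJ)/def2-SVP, ωB97X-D/def2-SVP//B3LYP-D3(BJ)/def2-SVP raises the barrier, counted from the separated molecules, by 3.7 kcal/mol; both barriers are in electronic energy in the gas phase. Finally, change both. Set against B3LYP-D3(BJ)/def2-SVP, PBE0-D3(BJ)/def2-TZVP//B3LYP-D3(BJ)/def2-SVP moves the barrier, counted from the separated molecules, by 0.3 kcal/mol: the two values count as about the same; both barriers are in electronic energy in the gas phase.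

Where does the step lead? The calculation shows a reaction energy of -41.8 kcal/mol between the separate, relaxed molecules of the two sides, in electronic energy at ωB97M-V/def2-TZVP//B3LYP-D3(BJ)/def2-SVP in the gas phase. The blind forecast of -38.0 kcal/mol for the reaction energy in electronic energy between the separate, relaxed molecules of the two sides at ωB97M-V/def2-TZVP//B3LYP-D3(BJ)/def2-SVP in the gas phase turned out 3.8 kcal/mol too high. The path itself has a reaction energy of -33.1 kcal/mol between the minima at the two ends of the path, in electronic energy at ωB97M-V/def2-TZVP//B3LYP-D3(BJ)/def2-SVP in the gas phase. The geometry's own method has a reaction energy of -29.4 kcal/mol between the minima at the two ends of the path, in electronic energy at B3LYP-D3(BJ)/def2-SVP in the gas phase.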